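`C[C@@H:1](C1CC1)[CH2:6][O:3][CH:5]=[O:2]`

Let us start with what sits on the reacting atoms. C1 carries a methyl group, a cyclopropyl group and the hydrogen H1. C6 is a methylene end joined to C1 and to O3. O3 leads on to C5, the carbon of the formate, and C5 carries the carbonyl oxygen O2. We write the step out as drawn: `C[C@@H:1](C1CC1)[CH2:6][O:3][CH:5]=[O:2]>>C[C:1](C1CC1)=[CH2:6].[O:3]=[CH:5][OH:2]`. As drawn, from left to right, this step is an ester pyrolysis (syn elimination of an acid from a carboxylic or carbonic ester). Reading the two sides, we see that H1-C1 breaks, H1-O2 forms and C6-O3 breaks. C1-C6 rises to a double bond, O3-C5 rises to a double bond and C5-O2 drops to a single bond. At the transition state the reacting atoms form a ring of six atoms.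

How hard should this be? The forecaster reasoned that a formate gives the charge developing on the acid fragment no extra help from an alkyl group. The forecaster pictured a saddle point where C1 has partly given up H1 and C6 has only partly formed its double bond. The cyclopropyl group on C1 should conjugate with the forming double bond and ease the barrier. The methyl group should help too. These groups were expected to bring the barrier below that of plain ethyl formate. The forecaster reasoned that losing a carbon-oxygen and a carbon-hydrogen bond while gaining an oxygen-hydrogen bond and a carbon-carbon pi bond should cost energy. The forecaster expected the substituted, conjugated alkene to ease that cost.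

One convention for the board: unless something else is named, an energy here is an electronic energy at ωB97M-V/def2-TZVP on geometries from B3LYP-D3(BJ)/def2-SVP in the gas phase, and a barrier is counted from the reactant at its lowest located minimum. We begin from the bare electronic energy, where the calculation finds a barrier of 54.2 kcal/mol in electronic energy above the reactant at its lowest located minimum at ωB97M-V/def2-TZVP//B3LYP-D3(BJ)/def2-SVP in the gas phase. On the height of this climb, the blind forecast of 46.0 kcal/mol for the barrier in electronic energy above the reactant at its lowest located minimum at ωB97M-V/def2-TZVP//B3LYP-D3(BJ)/def2-SVP in the gas phase was 8.2 kcal/mol too low.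

Now we go through the other kinds of energy for the same saddle point. Next on the board stands a barrier of 49.2 kcal/mol in electronic energy with zero-point energy above the reactant at its lowest located minimum at ωB97M-V/def2-TZVP//B3LYP-D3(BJ)/def2-SVP in the gas phase. Enthalpy comes with a barrier of 49.4 kcal/mol in enthalpy above the reactant at its lowest located minimum at ωB97M-V/def2-TZVP//B3LYP-D3(BJ)/def2-SVP in the gas phase. Free energy brings a barrier of 49.2 kcal/mol in free energy (harmonic, 1 atm) above the reactant at its lowest located minimum at ωB97M-V/def2-TZVP//B3LYP-D3(BJ)/def2-SVP in the gas phase. Changing the standard state, we write a barrier of 49.2 kcal/mol in free energy (harmonic, 1 M) above the reactant at its lowest located minimum at ωB97M-V/def2-TZVP//B3LYP-D3(BJ)/def2-SVP in the gas phase.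

The treatment of low modes after Grimme gives each vibration an entropy between that of a harmonic oscillator and that of a free rotor, closer to the rotor the softer the vibration, and it leaves zero-point energy and enthalpy harmonic. With that treatment we reach a barrier of 49.1 kcal/mol in free energy (low modes after Grimme, 1 atm) above the reactant at its lowest located minimum at ωB97M-V/def2-TZVP//B3LYP-D3(BJ)/def2-SVP in the gas phase. The other standard state gives a barrier of 49.1 kcal/mol in free energy (low modes after Grimme, 1 M) above the reactant at its lowest located minimum at ωB97M-V/def2-TZVP//B3LYP-D3(BJ)/def2-SVP in the gas phase.

Now for where the step leads. We note a 9.4 kcal/mol reaction energy in electronic energy between the minima at the two ends of the path at ωB97M-V/def2-TZVP//B3LYP-D3(BJ)/def2-SVP in the gas phase. We also have an 8.6 kcal/mol reaction energy in electronic energy between the minima at the two ends of the path at B3LYP-D3(BJ)/def2-SVP in the gas phase. We finish with a 16.3 kcal/mol reaction energy in electronic energy between the separate, relaxed molecules of the two sides at ωB97M-V/def2-TZVP//B3LYP-D3(BJ)/def2-SVP in the gas phase. The blind forecast of 12.0 kcal/mol for the reaction energy in electronic energy between the separate, relaxed molecules of the two sides at ωB97M-V/def2-TZVP//B3LYP-D3(BJ)/def2-SVP in the gas phase was 4.3 kcal/mol too low.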